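Start with what you can read off the structures. In ethanol, `C[CH2:9][OH:8]`, C9 carries the hydroxyl oxygen O8, the hydrogen H9 and a methyl group. In the ketone, `Cc1cccc([C:7](C)=[O:6])c1`, the carbonyl carbon C7 carries O6, a methyl group and an aryl ring. Which bonds must change? The step as drawn is `C[CH2:9][OH:8].Cc1cccc([C:7](C)=[O:6])c1>>C[CH:9]=[O:8].Cc1cccc([C@@H:7](C)[OH:6])c1`. H9-C9 breaks and H9-C7 forms, while O8-H8 breaks and H8-O6 forms. C9-O8 rises to a double bond and C7-O6 drops to a single bond.

What has been changed between the two members? You find one substituent, meta on the ring bonded to C7. The methyl member has the ketone above, and the trifluoromethoxy member has `C[C:7](c1cccc(OC(F)(F)F)c1)=[O:6]`. That group stands further off, on no atom that gains or loses a bond and next to none.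

What would you expect from that? The forecaster reasoned that a group drawing electron density out of the ring would make C7 a better acceptor of hydride. The trifluoromethoxy group was expected to withdraw strongly, and the methyl group should donate weakly. The forecaster expected the trifluoromethoxy ketone to have the lower barrier. The forecaster judged the gap limited because the substituent lay remote from the reacting atoms.

Here the level is ωB97M-V/def2-TZVP//B3LYP-D3(BJ)/def2-SVP in the gas phase, energies are told in electronic energy and a barrier is measured from the complex of the two partners, save where something else is named. The blind forecast that the trifluoromethoxy member would have the lower barrier holds: the barrier in electronic energy above the complex of the two partners at ωB97M-V/def2-TZVP//B3LYP-D3(BJ)/def2-SVP in the gas phase for the trifluoromethoxy member, 37.0 kcal/mol, is lower than that for the methyl member, 38.1 kcal/mol. How wide is the gap? The barrier in electronic energy above the complex of the two partners at ωB97M-V/def2-TZVP//B3LYP-D3(BJ)/def2-SVP in the gas phase of the trifluoromethoxy member lies 1.1 kcal/mol below that of the methyl member. On that width, the blind forecast of 2.0 kcal/mol for the gap by which the trifluoromethoxy member would lie below the other, both barriers taken in electronic energy above the complex of the two partners at ωB97M-V/def2-TZVP//B3LYP-D3(BJ)/def2-SVP in the gas phase, came out 0.9 kcal/mol too large, which counts as a hit.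

Now turn to the transition states. The group hangs on the ring bonded to C7. The bonds to ask about next are H9-C7 and H9-C9. Bond orders are Wiberg bond orders in the IAO basis, at B3LYP-D3(BJ)/def2-SVP. How far has each come? At the transition state of the methyl member, H9-C9 and H9-C7 are about equally far along, and at the transition state of the trifluoromethoxy member, H9-C9 and H9-C7 are about equally far along.

What about the two bonds to H8? H8-O6 and O8-H8 are about equally far along at the transition state of the methyl member, and H8-O6 and O8-H8 are about equally far along at the transition state of the trifluoromethoxy member. Where on the path do the saddle points stand? The transition state is central in both members. Now set the members side by side: the two members are about the same in the H9-C7 distance, the H8-O6 distance, the H9-C9 distance, the O8-H8 distance, the share of its change in bond order that H9-C7 has made, the share of its change in bond order that H8-O6 has made, the share of its change in bond order that H9-C9 has made and the share of its change in bond order that O8-H8 has made, all at the transition state.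

Where does the step end? The reaction energy in electronic energy between the minima at the two ends of the path at ωB97M-V/def2-TZVP//B3LYP-D3(BJ)/def2-SVP in the gas phase for the methyl member, 3.1 kcal/mol, is higher than that for the trifluoromethoxy member, 0.0 kcal/mol.

What does the geometry's own level give? The methyl member has a 34.2 kcal/mol barrier in electronic energy above the complex of the two partners at B3LYP-D3(BJ)/def2-SVP in the gas phase for the methyl member. The trifluoromethoxy member shows a 31.3 kcal/mol barrier in electronic energy above the complex of the two partners at B3LYP-D3(BJ)/def2-SVP in the gas phase for the trifluoromethoxy member.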